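The bonds to make in `C=C/[CH:8]=[N+:2](/C)[CH2-:3].C[C:4]#[C:5]C(F)F>>C=C[C@@H:8]1[N:2](C)[CH2:3][C:5](C(F)F)=[C:4]1C` are C8-C4 and C3-C5. The step drawn here, read from left to right, is a 1,3-dipolar cycloaddition of an azomethine ylide to an alkyne. The ylide `C=C/[CH:8]=[N+:2](\[CH2-:3])C` is a chain of three atoms, C8, N2 and C3, drawn with a positive charge on N2 and a negative charge on C3. C8 is doubly bonded to N2 and carries a vinyl group and one hydrogen, N2 carries a methyl group, and C3 is a methylene end. The alkyne `C[C:4]#[C:5]C(F)F` has two different ends: C4 carries a methyl group and C5 a difluoromethyl group. No bond has to break outright. C8-N2 drops to a single bond, and C4-C5 drops to a double bond. C8 of the ylide joins the methyl-bearing C4, and the methylene end C3 joins C5, the carbon with the difluoromethyl group. The product `C=C[C@H:8]1[C:4](C)=[C:5](C(F)F)[CH2:3][N:2]1C` has a new ring of five atoms, closed through N2, with no formal charge on N2 or C3, and C8 is now a stereocentre carrying the vinyl group. Gas phase, electronic energies, barriers from the complex of the two partners; the geometries come from B3LYP-D3(BJ)/def2-SVP. This step's barrier is 7.5 kcal/mol at B3LYP/def2-SVP and 5.2 kcal/mol at B3LYP-D3(BJ)/def2-SVP: it moves by -2.3 kcal/mol. In its class the 37 steps computed alike have a median move of -2.3 kcal/mol; between -3.1 kcal/mol and -1.0 kcal/mol fall eight of ten moves: this step lies inside that span. The B3LYP-D3(BJ)/def2-SVP barrier of a next step computed alike is estimated from its B3LYP/def2-SVP barrier by adding the class's median, and 1.3 kcal/mol is the allowance: in eight of ten cases or more a counted step stayed within the allowance. This step's own barriers, 7.5 kcal/mol at B3LYP/def2-SVP and 5.2 kcal/mol at B3LYP-D3(BJ)/def2-SVP, differ by 2.3 kcal/mol; counting the median in, the sum is 5.2 kcal/mol, the distance 0.0 kcal/mol: within the allowance. This step belongs to the 37 steps counted.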